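`C=C[C:1]([CH:7]=[CH2:3])=[O:5].C1C[CH:2]=[CH:4]O1`

Your bonds to watch are C3-C4, O5-C2, C1-O5, C3-C7, C4-C2 and C7-C1, all labelled in this reaction: `C=C[C:1]([CH:7]=[CH2:3])=[O:5].C1C[CH:2]=[CH:4]O1>>C=C[C:1]1=[CH:7][CH2:3][C@H:4]2OCC[C@H:2]2[O:5]1`. As drawn, from left to right, this step is a hetero-Diels-Alder reaction of a heterodiene with an alkene. What is the heterodiene? It is the ketone `C=C[C:1](=[O:5])[CH:7]=[CH2:3]`, whose carbonyl carbon C1 carries two vinyl groups; the chain O5, C1, C7, C3 runs through one of them and ends in the methylene carbon C3. And the alkene? It is `[CH:2]1=[CH:4]OCC1`, a five-membered ring with one oxygen, whose double bond joins C2 and C4. C4 stands next to the ring oxygen and bears one hydrogen; C2 bears one hydrogen and a ring methylene group. What has to happen? C3-C4 forms, and O5-C2 forms. C1-O5 drops to a single bond, C3-C7 drops to a single bond, and C4-C2 drops to a single bond, while C7-C1 rises to a double bond. New in `C=C[C:1]1=[CH:7][CH2:3][C@H:4]2OCC[C@H:2]2[O:5]1` is a six-membered ring with one oxygen, fused to the five-membered ring along C4-C2. C4 now bears C3 and the ring oxygen, and C2 bears O5. In this class two molecules meet at the saddle point; level, geometries and harmonic frequencies: B3LYP-D3(BJ)/def2-SVP, gas phase; both barriers count from the separated molecules. The zero-point energy is the vibrational energy left at absolute zero; the saddle point's share less the starting point's is added to the electronic barrier. In electronic energy the barrier is 16.3 kcal/mol, with zero-point energy 17.9 kcal/mol: this step's correction comes to +1.6 kcal/mol. Among 153 steps of this class the correction runs from +1.4 kcal/mol to +2.0 kcal/mol in four cases of five, with +1.7 kcal/mol as its median; the step told here lies inside that range. To estimate a further step of this class, add 1.7 kcal/mol to its electronic barrier and expect to be within 0.3 kcal/mol, as for at least four in five counted steps. This step's own sum, 18.0 kcal/mol, misses the computed 17.9 kcal/mol by 0.1 kcal/mol: inside the margin. This step's electronic barrier is better taken from ωB97M-V/def2-TZVP, which on the same geometries gives 24.0 kcal/mol.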